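Note to self, the step as drawn: `O=C(c1ccc(cc1)[N+]([O-])=O)N/N=C/c1[c:9](c(ccc1)C(C)(C)C)[O-:1].C[CH2:5][Br:2]>>O=C(c1ccc(cc1)[N+]([O-])=O)N/N=C/c1[c:9](c(C(C)(C)C)ccc1)[O:1][CH2:5]C.[Br-:2]`.

At first sight the forecaster pictured O1 attacking C5 from the back with bromide leaving on the far side. The step is a halide displacement at carbon by an aryloxide. Reading the drawing: in the reactants O1 carries the negative charge and sits on the ring carbon C9, while C5 is the methylene carbon of the bromoethane and holds Br2. As drawn, O1-C5 forms and C5-Br2 breaks.

What about the height of the barrier? The forecaster expected the anion and the bromoethane to attract each other on approach, which would pull the climb down. Several features should push it back up. The forecaster reasoned that the ring and the distant nitrobenzoyl hydrazone unit would spread the negative charge, so O1 should be a weak nucleophile. The forecaster expected the tert-butyl group and the ortho hydrazone arm to leave the ethyl group a narrow slot. The methyl group on C5 should add mild hindrance of its own. The forecaster concluded that the barrier would be positive.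

For the geometry, the forecaster reasoned that bromide would leave readily and a strong carbon-oxygen bond would form, so the step should release energy. The stabilised phenoxide should temper that release. The forecaster concluded that the transition state would be moderately central, with C5-Br2 stretched and O1-C5 longer than in the product.

Now the calculation. The origin of structures and energies is a neural network potential, OrbMol v2. For the energies, gas-phase electronic energy is meant, counted from the separate molecules, if nothing else is said.

How high is the climb? The calculation returns a 5.4 kcal/mol barrier. The blind forecast of 7.0 kcal/mol for the barrier lies 1.6 kcal/mol over the calculated value. The path was traced from a single starting conformer.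

Next, the saddle point itself. Around C5 the structure has an angle O1-C5-Br2 of 160° in the transition structure. The charges and the Wiberg bond orders were computed with GFN2-xTB. On the charges, the substrate has given up charge at the transition state, and the bromoethane has taken up charge at the transition state. The two reacting bonds appear as O1-C5 with a bond order of 0.30 at the saddle and C5-Br2 with a bond order of 0.52. On the ring side of the oxygen the saddle point has C9-O1 with a bond order of 1.33.

The lengths come now. The computed structure has O1-C5 measuring 2.08 Å in the transition structure. The forecast of 1.98 Å for O1-C5 is 0.10 Å shorter than the calculated value. For comparison, the product has O1-C5 measuring 1.45 Å at the product end of the path.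

On the bromine side the reactant has a C5-Br2 separation of 1.98 Å at the reactant end of the path, and the saddle point has C5-Br2 of length 2.46 Å at the saddle. The forecast of 2.36 Å for C5-Br2 is 0.10 Å shorter than the calculated value. The potential imitates ωB97M-V with def2-TZVPD.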